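Which bonds have to be made and broken, label by label, in `C/[C:3]([CH:8]=[CH2:9])=[CH:2]\COC/[CH:5]=[CH:1]/C(F)(F)F>>C[C:3]1=[CH:8][CH2:9][C@H:1](C(F)(F)F)[C@H:5]2COC[C@H:2]12`? The step drawn here, read from left to right, is an intramolecular Diels-Alder reaction.

Two bonds have to be made, C9-C1 and C2-C5, and none breaks. C9-C8 drops to a single bond, C3-C2 drops to a single bond, and C1-C5 drops to a single bond. C8-C3 rises to a double bond.

What is the reactant? It is one open chain with an ether oxygen inside it. On one side of the oxygen, a methylene group joins it to C2, and C2 is double-bonded to C3. C3 is singly bonded to C8, and C8 is double-bonded to the terminal carbon C9. These four carbons, C9, C8, C3 and C2, form the diene. On the other side of the oxygen, a second methylene group joins it to C5, and C5 is double-bonded to C1. This pair of carbons is the dienophile.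

What sits at the reacting atoms? C9 bears two hydrogens and no other substituent. C2 bears one hydrogen and one methylene group of the tether, and C5 bears one hydrogen and the other. C1 bears one hydrogen and the trifluoromethyl group. C3, inside the diene, bears a methyl group. The tether links C2 and C5 through three atoms: methylene, oxygen, methylene.

What is new in the product? A six-membered carbocycle has closed, with its one double bond at C8-C3. It shares C2-C5 with a new five-membered ring that holds the oxygen. C1, C5 and C2 are now stereocentres, each bearing one hydrogen.

Geometries from B3LYP-D3(BJ)/def2-SVP; on them electronic energies in the gas phase, barriers from the reactant at its lowest located minimum. 20.6 kcal/mol at B3LYP-D3(BJ)/def2-SVP, 23.5 kcal/mol at B3LYP-D3(BJ)/def2-TZVP: this step's barrier moves by +2.9 kcal/mol between the two. The 329 steps of its class computed alike show +2.9 kcal/mol in the median for that change, eight of ten between +1.6 kcal/mol and +4.2 kcal/mol: this step lies inside that span. In eight of ten or more of these steps the class's median, added to the barrier at B3LYP-D3(BJ)/def2-SVP, gave the barrier at B3LYP-D3(BJ)/def2-TZVP to within 1.3 kcal/mol: on a next step of the class computed alike allow for that much. Held against this step: the sum, 23.5 kcal/mol, lies 0.0 kcal/mol from the barrier at B3LYP-D3(BJ)/def2-TZVP, 23.5 kcal/mol: inside the allowance.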